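`C[C:7](F)=[C:6]=O.COC(=O)OC[CH:9]=[O:8]`

The bonds at stake are C7-C9, C6-O8, C7-C6 and C9-O8, labelled in the reaction as drawn: `C[C:7](F)=[C:6]=O.COC(=O)OC[CH:9]=[O:8]>>COC(=O)OC[C@H:9]1[C@:7](C)(F)[C:6](=O)[O:8]1`. As drawn, from left to right, this step is a [2+2] cycloaddition of a ketene with a carbonyl compound to a beta-lactone.

The left side holds two molecules. One is the ketene, whose central carbon C6 is doubly bonded both to C7 and to its own oxygen. The terminal carbon C7 bears a methyl group and a fluorine atom. The other molecule is an aldehyde, with its carbonyl carbon C9 doubly bonded to O8. C9 also bears a hydrogen and a methylene group, and this methylene is attached through oxygen to a methyl carbonate. The right side holds a single molecule, the beta-lactone. Its ring has four members, three of them carbon and one oxygen. The new bond C7-C9 joins the terminal carbon of the ketene to the aldehyde carbon. The new bond C6-O8 joins the central carbon of the ketene to the aldehyde oxygen. C7-C6 drops to a single bond. C9-O8 drops to a single bond. C6 is now the carbonyl carbon of the lactone. Neither reactant has a stereocentre, whereas C7 and C9 are both stereocentres in the product, each with its configuration fixed in the drawing.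

A reaction energy here is the product side's energy less the reactant side's, taken between the separate, relaxed molecules of the two sides; geometries, harmonic frequencies and energies are all computed at B3LYP-D3(BJ)/def2-SVP in the gas phase; throughout this class two molecules become one; each species counts as an ideal gas at 1 atm, 298.15 K. For this step the calculation gives a reaction energy of -46.4 kcal/mol in electronic energy and of -28.5 kcal/mol in free energy: its correction is +17.9 kcal/mol. The entropy term alone comes to +14.4 kcal/mol: the product is one molecule where two moved and turned freely, and that motion is now vibration; zero-point energy and thermal enthalpy make up the other +3.5 kcal/mol of the correction. Class aside, over 22,021 computed steps in which two molecules become one, none larger than 28 non-hydrogen atoms, the correction has a median of +18.1 kcal/mol, and four in five lie between +16.1 kcal/mol and +19.7 kcal/mol; so a step of no known class is estimated by its electronic reaction energy plus 18.1 kcal/mol, with 2.0 kcal/mol as the margin. The margin is too narrow for some kinds of joining, though, whose correction is only about 15 kcal/mol. In this one class 383 steps are counted: median correction +18.2 kcal/mol, four fifths of them between +17.1 kcal/mol and +19.0 kcal/mol; this step lies inside that range. The finer rule puts the reaction energy in free energy of a further step of the class at its electronic reaction energy plus 18.2 kcal/mol, margin 1.1 kcal/mol, that range's farthest reach from its median; both margins are on the correction between the two kinds of energy, neither on the level's own error. On this step the coarser rule gives -28.3 kcal/mol against -28.5 kcal/mol computed: 0.2 kcal/mol apart, inside the coarser rule's margin of 2.0 kcal/mol. The class's rule on this step: -46.4 kcal/mol plus 18.2 kcal/mol gives -28.2 kcal/mol, 0.3 kcal/mol from the computed -28.5 kcal/mol, inside the class's margin of 1.1 kcal/mol; here the coarser rule comes nearer.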